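`CC(C)/[CH:1]=[S+:6]/[O-:9].Brc1ccc([C:7]#[CH:8])cc1`

An isopropyl group sits on C1 of `CC(C)/[CH:1]=[S+:6]/[O-:9]`, and that carbon carries one hydrogen as well. A para-bromophenyl group sits on C7 of `Brc1ccc([C:7]#[CH:8])cc1`, bonded straight to the alkyne carbon, while its neighbour C8 is the open end of the triple bond and bears a single hydrogen. The bromine stands on the benzene ring, para to the triple bond, and takes no part in the bond changes.

The sulfur compound is a short chain of three reacting atoms: C1 is double-bonded to the sulfur S6, and S6 is bonded to the oxygen O9. As drawn, S6 carries a positive formal charge and O9 a negative one. The isopropyl group stands on the carbon end of this chain, and the oxygen end carries nothing else. The partner is a terminal alkyne with an aryl ring on its inner carbon.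

The two ends of the chain add across the two alkyne carbons, and two bonds form. C1-C8 forms, joining the isopropyl-bearing carbon to the terminal alkyne carbon, and O9-C7 forms, joining the oxygen to the aryl-bearing carbon. In the same step C1-S6 drops to a single bond and C8-C7 drops to a double bond. No atom leaves, and nothing breaks away.

The product is `CC(C)[C@H:1]1[S:6][O:9][C:7](c2ccc(Br)cc2)=[CH:8]1`, a neutral ring of five atoms running C1, S6, O9, C7, C8, with sulfur and oxygen as neighbours. The isopropyl group ends up on C1, which also keeps its hydrogen and is now a stereocentre, bonded to S6 and C8. The para-bromophenyl group ends up on C7, next to the ring oxygen, and C8 keeps its hydrogen as the other carbon of the ring's double bond.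

As drawn, this reaction is a 1,3-dipolar cycloaddition of a sulfine (a thiocarbonyl oxide) to an alkyne; a card of that class is counted over 44 such reactions that we have computed ourselves, each with a path that joins its two ends; all of them are computed here along the path that bonds the substituted carbon of the alkyne to the oxygen end of the dipole, and vary in the group trans to the oxygen on the thiocarbonyl S-oxide's hydrogen-bearing carbon and in the group on the triple bond; of this reaction the same holds, and the card was counted without it. A barrier counts from the separated molecules; all energies are electronic, at ωB97M-V/def2-TZVP//B3LYP-D3(BJ)/def2-SVP in the gas phase. On the card the middle eight tenths of the barriers run from 15.9 kcal/mol to 20.4 kcal/mol, around a median of 17.9 kcal/mol: that median is the estimate for this reaction. The card's test on itself: each member is left out in turn and given the median of the others; the mean absolute error is 1.3 kcal/mol, and 75% of the estimates lie within two kcal/mol. This reaction's calculated barrier is 20.8 kcal/mol. This barrier lies over the upper end of the span in which eight of ten of the card's barriers lie. The estimate is 2.9 kcal/mol too low; this miss is larger than the card's mean error, 1.3 kcal/mol. At the saddle point, for C1-C8 eight of ten of the card's reactions have 2.06 Å to 2.24 Å; their median, the estimate, is 2.10 Å, and the calculation gives 2.07 Å, 0.03 Å from it; for O9-C7 eight of ten of the card's reactions have 2.13 Å to 2.42 Å; their median, the estimate, is 2.36 Å, and the calculation gives 2.53 Å, 0.17 Å from it. O9-C7 is the longer of the two forming bonds in the card's estimate and in the calculation alike. Judged by how far the bond changes have come, the transition state is early.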